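Bonds to make and break, labels as in `c12c(nc(o1)-c1cccc3c1nc(c([CH:2]=[O:3])c3)Cl)cccc2.C1OCC[C:4](=[CH:11]1)[N:5]1CCC[C@H]1[C:8]([OH:6])=O>>c1(-c2oc3ccccc3n2)cccc2c1nc(Cl)c([C@H:2]([C@@H:11]1COCC/[C:4]1=[N+:5]1/CCC[C@H]1[C:8]([O-:6])=O)[OH:3])c2`: C2-C11 forms, O3-H6 forms, H6-O6 breaks. The change drawn is an addition of a proline enamine to an aldehyde. 

Reading the drawing: C2 is the aldehyde carbon. C11 is one carbon of the enamine double bond, and C4, the other, is bonded to N5. H6 sits on O6 of the proline carboxyl group in the reactant and on O3 in the product, so O6 carries the formal minus charge there, and N5 carries the formal plus charge. C4-C11 drops to a single bond, N5-C4 becomes a double bond, and O3-C2 turns into a single bond. The drawn bonds of the ring system carrying the aldehyde stay as they are, chlorine included.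

One saddle point, then, but which number do I write down as its barrier? How far does that number move with the kind of energy, and how far with the zero of the count?

Convention for these notes: energies are gas-phase electronic energy, measured from the separate molecules, if nothing else is said. A neural network potential named OrbMol v2 supplied both energies and geometries.

The saddle point has a barrier that comes to 4.1 kcal/mol in electronic energy above the isolated molecules. The path was followed from a single starting conformer.

Now the kind of energy. The treatment of low modes after Grimme places each vibration's entropy between that of a harmonic oscillator and that of a free rotor, closer to the rotor the softer the vibration, while zero-point energy and enthalpy stay harmonic. Free energy (low modes treated after Grimme, 1 atm and 298 K) instead of electronic energy lifts the barrier counted from the isolated molecules by 15.9 kcal/mol. The saddle point now comes out with a barrier that comes to 20.0 kcal/mol in free energy above the isolated molecules.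

Next, the zero. Two partners give two candidates: the molecules apart, or the pair held in contact as a minimum of its own. From the partners' complex the electronic barrier is 9.4 kcal/mol higher than from the separate molecules. Written out, the saddle point has a barrier that comes to 13.5 kcal/mol in electronic energy above the partners' complex. The free-energy counterpart is a barrier that comes to 14.3 kcal/mol in free energy above the two partners' complex.

And the product side? The step has a reaction energy of -4.0 kcal/mol in electronic energy from one end of the path to the other (a count that starts at the reactant complex). The potential aims to copy ωB97M-V with def2-TZVPD. To agree with DFT on like steps, the energy of the saddle point was lowered by three tenths of a kcal/mol. Zero-point energy is missing from the electronic energies, while a hydrogen moves in this step.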